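On seeing `[OH:6][C@@H]1[C@@H](c2ccccc2)O[C@]2(C=CC(=O)O2)C1.c1[n+:2]([C:7](=O)C(C)C)ccc(c1)N1CCCC1.C(C)(=O)[O-:3]>>c1cccc(c1)[C@H]1O[C@]2(C=CC(O2)=O)C[C@@H]1[O:6][C:7](C(C)C)=O.O=C([OH:3])C.c1[n:2]ccc(N2CCCC2)c1` the forecaster pictured the acetate pulling H6 off O6 while O6 added to C7 and the neutral pyridine left C7.

In kind, the step is an acyl transfer from an acyl pyridinium ion to an alcohol, with a carboxylate taking the proton.

The substrate has two five-membered rings sharing one spiro carbon, and its hydroxyl group, O6 with H6, stands on the ring carbon next to the phenyl-bearing carbon. The isobutyryl pyrrolidinopyridinium carries its positive charge on the ring nitrogen N2, and N2 is bonded to the carbonyl carbon C7. The acetate carries its negative charge on O3. Between the two sides of the equation, O6-C7 and H6-O3 form, while C7-N2 and O6-H6 break.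

The forecaster reasoned that charge separation would be costly in the gas phase. It concluded that the step would run as one concerted event with no free alkoxide. It argued that O6 would need alkoxide character before it could attack C7. H6 should therefore stand closer to O3 than to O6 at the saddle.

The forecaster judged C7-N2 to be long and weak in the reactant. It expected that bond to stretch noticeably at the saddle point and not to break. It reasoned that the pyridine would leave only after the new carbon-oxygen bond was substantially formed.

The forecaster thought the acyl pyridinium highly electrophilic. It expected neutralisation of the ion pair to push the step strongly downhill. It expected the ion pair to need reorganising at some cost. It expected the spiro ring, the phenyl-bearing carbon and the isobutyryl branch to add to that cost.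

Now for the calculation. The source of both energies and geometries is OrbMol v2 (a neural network potential). The potential was built to copy ωB97M-V with def2-TZVPD. A small network taught on similar steps at the potential's target DFT level corrected each electronic energy. Barriers count from the reactant-side minimum, in gas-phase electronic energy; at the reactant end the molecules lie together as one complex.

The calculation puts the step at an activation barrier of 7.3 kcal/mol. The blind guess of 11.0 kcal/mol for the barrier came out 3.7 kcal/mol too high. For the step as a whole, the figure is a -20.8 kcal/mol reaction energy from start to end of the path, with the products still together as one complex. The barrier starts from a single arrangement and conformer of the partners, and a lower one is not ruled out.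

Now the bonds themselves. GFN2-xTB provided the Wiberg bond orders. Around O6, the computed saddle point has an O6-C7 bond order of 0.32 in the transition structure and an O6-H6 bond order of 0.35. The remaining two bonds show an H6-O3 bond order of 0.47 and a C7-N2 bond order of 0.84.

The lengths give the same structure in ångströms. The new carbon-oxygen bond has O6-C7 at 1.96 Å in the transition state. The two new bonds come to O6-C7 at 1.35 Å at the end of the path and H6-O3 at 1.01 Å at the product end.

For the proton, the hydroxyl group of the substrate has O6-H6 at 1.00 Å at the path's start. The saddle point has an O6-H6 separation of 1.25 Å in the transition state beside H6-O3 of length 1.17 Å at the saddle point. The guess of 1.11 Å for H6-O3 proved 0.06 Å too short.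

The bond to the pyridine nitrogen comes next, with C7-N2 of length 1.46 Å at the path's start and C7-N2 at 1.52 Å in the transition state. The forecast of 1.72 Å for C7-N2 lay 0.20 Å too long. Zero-point energy is not part of the electronic energies, and a hydrogen moves in this step. A hydrogen bond that is not drawn joins the former H6 to N2 at the end. At the end of this path the pyridine has left the carbon; a shallow tetrahedral adduct on the way is not ruled out at the reference level.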